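`C=C/[C:6](N1CCCC1)=[CH:8]\[CH:4]=[CH:2]/[CH3:7]`

Exam question: how high is the barrier of the step below at each of six levels of theory, and how far does each value lie from the value at the level of the geometry?

The answer starts from the structures. The carbon C6 carries the nitrogen of a pyrrolidine ring and a vinyl group, and a double bond joins it to C8. At the other end of the chain, C7 is a methyl group on C2, and H7 is one of its hydrogens. The atoms C8, C4 and C2 lie between these two carbons. The reaction as drawn is `C=C/[C:6](N1CCCC1)=[CH:8]\[CH:4]=[CH:2]/[CH3:7]>>C=C[C@@H:6](N1CCCC1)/[CH:8]=[CH:4]\[CH:2]=[CH2:7]`.

The bond H7-C7 breaks and the bond H7-C6 forms. In the same step, C8-C6 drops to a single bond, C2-C4 drops to a single bond, C4-C8 rises to a double bond and C7-C2 rises to a double bond. The step drawn here, read from left to right, is a [1,5]-sigmatropic hydrogen shift.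

The saddle point and the minima on both sides were optimised at B3LYP-D3(BJ)/def2-SVP, and every other level here is a single point on those geometries. How high does the saddle point stand above the reactant at the level of the geometry? What do the other levels give for the same saddle point? And what do all of them give for the product?

What follows is electronic energy at B3LYP-D3(BJ)/def2-SVP in the gas phase, with each barrier counted from the reactant at its lowest located minimum, wherever nothing else is named. The calculation at the level of the geometry gives a 43.4 kcal/mol barrier in electronic energy above the reactant at its lowest located minimum at B3LYP-D3(BJ)/def2-SVP in the gas phase.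

The single points come next, one level at a time. The first of them yields a 47.4 kcal/mol barrier in electronic energy above the reactant at its lowest located minimum at B3LYP/6-31G(d)//B3LYP-D3(BJ)/def2-SVP in the gas phase. The second yields a 44.5 kcal/mol barrier in electronic energy above the reactant at its lowest located minimum at B3LYP-D3(BJ)/6-31G(d)//B3LYP-D3(BJ)/def2-SVP in the gas phase. A third single point, with the basis set changed, comes out as a 44.3 kcal/mol barrier in electronic energy above the reactant at its lowest located minimum at B3LYP-D3(BJ)/def2-TZVP//B3LYP-D3(BJ)/def2-SVP in the gas phase. The same saddle point then carries a 46.5 kcal/mol barrier in electronic energy above the reactant at its lowest located minimum at M06-2X/def2-TZVP//B3LYP-D3(BJ)/def2-SVP in the gas phase. The remaining level assigns it a 45.3 kcal/mol barrier in electronic energy above the reactant at its lowest located minimum at ωB97X-D/6-311+G(d,p)//B3LYP-D3(BJ)/def2-SVP in the gas phase.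

Now the product, with the levels in the same order. The step has a 13.4 kcal/mol reaction energy in electronic energy between the reactant and the product, each at its lowest located minimum at B3LYP-D3(BJ)/def2-SVP in the gas phase. The first single point yields a 14.2 kcal/mol reaction energy in electronic energy between the reactant and the product, each at its lowest located minimum at B3LYP/6-31G(d)//B3LYP-D3(BJ)/def2-SVP in the gas phase. Next comes a 12.7 kcal/mol reaction energy in electronic energy between the reactant and the product, each at its lowest located minimum at B3LYP-D3(BJ)/6-31G(d)//B3LYP-D3(BJ)/def2-SVP in the gas phase. The third single point yields a 12.3 kcal/mol reaction energy in electronic energy between the reactant and the product, each at its lowest located minimum at B3LYP-D3(BJ)/def2-TZVP//B3LYP-D3(BJ)/def2-SVP in the gas phase. Then comes an 11.2 kcal/mol reaction energy in electronic energy between the reactant and the product, each at its lowest located minimum at M06-2X/def2-TZVP//B3LYP-D3(BJ)/def2-SVP in the gas phase. The remaining level assigns the step a 10.2 kcal/mol reaction energy in electronic energy between the reactant and the product, each at its lowest located minimum at ωB97X-D/6-311+G(d,p)//B3LYP-D3(BJ)/def2-SVP in the gas phase.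

That leaves the second half of the question: how far does each barrier lie from the value at the level of the geometry? Set against B3LYP-D3(BJ)/def2-SVP, B3LYP/6-31G(d)//B3LYP-D3(BJ)/def2-SVP raises the barrier, counted from the reactant at its lowest located minimum, by 4.0 kcal/mol; both barriers are in electronic energy in the gas phase. For the next single point, set against B3LYP-D3(BJ)/def2-SVP, B3LYP-D3(BJ)/6-31G(d)//B3LYP-D3(BJ)/def2-SVP raises the barrier, counted from the reactant at its lowest located minimum, by 1.1 kcal/mol; both barriers are in electronic energy in the gas phase. With the basis set changed, set against B3LYP-D3(BJ)/def2-SVP, B3LYP-D3(BJ)/def2-TZVP//B3LYP-D3(BJ)/def2-SVP moves the barrier, counted from the reactant at its lowest located minimum, by 0.9 kcal/mol: the two values count as about the same; both barriers are in electronic energy in the gas phase. For the next level in the order, set against B3LYP-D3(BJ)/def2-SVP, M06-2X/def2-TZVP//B3LYP-D3(BJ)/def2-SVP raises the barrier, counted from the reactant at its lowest located minimum, by 3.1 kcal/mol; both barriers are in electronic energy in the gas phase. For the remaining level, set against B3LYP-D3(BJ)/def2-SVP, ωB97X-D/6-311+G(d,p)//B3LYP-D3(BJ)/def2-SVP raises the barrier, counted from the reactant at its lowest located minimum, by 1.9 kcal/mol; both barriers are in electronic energy in the gas phase.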